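Notes for later, from the drawing first. Start from the reaction, `COC(OC)[C@H:3]1[O:7][O:8][O:1][CH2:6]1>>[O+:1]([O-:8])=[CH2:6].COC(OC)[CH:3]=[O:7]`, and from what sits on the reacting atoms: C3 carries one hydrogen and a dimethoxymethyl group, and C6 is a methylene with two hydrogens. As drawn, from left to right, this step is a cycloreversion of a primary ozonide to a carbonyl oxide and a carbonyl compound. The reactant, `COC(OC)[C@@H:3]1[CH2:6][O:1][O:8][O:7]1`, is a five-membered ring of two carbons and three oxygens, linked C3, O7, O8, O1, C6 and back to C3. The three oxygens make an unbroken chain, and the two carbons are bonded directly to each other. Two ring bonds break, C6-C3 and O8-O7, and the ring comes apart into a fragment of C6, O1 and O8 and a fragment of C3 and O7. C6-O1 rises to a double bond in `[CH2:6]=[O+:1][O-:8]`, the carbonyl oxide, where O1 bears the formal positive charge and O8 the formal negative one. O7-C3 rises to a double bond in `COC([CH:3]=[O:7])OC`, the carbonyl compound, an aldehyde with the dimethoxymethyl group on C3. Electronic energies in the gas phase, barriers from the reactant at its lowest located minimum; both levels on geometries from B3LYP-D3(BJ)/def2-SVP. At M06-2X/def2-TZVP this step's barrier is 27.9 kcal/mol, at ωB97M-V/def2-TZVP 26.6 kcal/mol: a move by -1.3 kcal/mol. In its class, 31 steps computed alike, the same change comes to -1.4 kcal/mol in the median and to between -1.8 kcal/mol and -1.3 kcal/mol in eight of ten: this step lies at the upper edge of that span. The rule to carry over to a next step of this class computed alike: barrier at M06-2X/def2-TZVP plus the class's median gives the barrier at ωB97M-V/def2-TZVP, within 0.4 kcal/mol for eight of ten or more of the steps counted. Two distances for this step: 1.3 kcal/mol between its barriers at M06-2X/def2-TZVP and at ωB97M-V/def2-TZVP as they stand, 0.1 kcal/mol once the median is added (26.5 kcal/mol): the latter is within the allowance. This step belongs to the 31 steps counted. ωB97M-V/def2-TZVP puts the barriers of this class too high, and here B3LYP-D3(BJ)/def2-SVP happens to be the better guide: in the gas phase it gives this step an electronic barrier of 17.1 kcal/mol above the reactant at its lowest located minimum.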